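The question is how high the barrier of the step `[H]/[N:5]=[C:6](N)/[N:9]=[NH+:1]\[CH2-:7].C[CH2:3]O>>C[CH:3](O)[CH2:7][NH:1][N:9]=[C:6](N)[NH2:5]` comes out at each of three levels of theory.

In `[H]/[N:5]=[C:6](N)/[N:9]=[NH+:1]\[CH2-:7]`, the methylene end C7 carries a formal negative charge and sits on N1, which bears a hydrogen and a formal positive charge. N1 is doubly bonded to N9. N9 is joined to C6, which also carries an amino group and a double bond to N5, and N5 bears a hydrogen. In `C[CH2:3]O`, C3 carries the hydroxyl group and the methyl group, and H3 is one of its two hydrogens. Reading the two sides against each other, C3-C7 forms and H3 moves from C3 to N5: C3-H3 breaks and N5-H3 forms. C6-N5 and N1-N9 drop to single bonds, and C6-N9 rises to a double bond.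

The saddle point and the minima on both sides were optimised at B3LYP-D3(BJ)/def2-SVP in gas phase; every other level is a single point on those structures. How high is the saddle point, and what do the other levels give? What follows is electronic energy at B3LYP-D3(BJ)/def2-SVP in the gas phase wherever nothing else is named, with each barrier counted from the separated molecules. The calculation gives a barrier in electronic energy above the separated molecules at B3LYP-D3(BJ)/def2-SVP in the gas phase that comes to 33.9 kcal/mol.

The next level is B3LYP/def2-SVP, which leaves out the dispersion term. Single-point energies on these structures yield a barrier in electronic energy above the separated molecules at B3LYP/def2-SVP//B3LYP-D3(BJ)/def2-SVP in the gas phase that comes to 40.0 kcal/mol. At B3LYP-D3(BJ)/def2-SVP, in electronic energy, the D3(BJ) dispersion term lowers the barrier, counted from the separated molecules, by 6.1 kcal/mol.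

The remaining level changes functional and basis set at once: ωB97M-V/def2-TZVP. What does it give? For this step the single points come out as a barrier in electronic energy above the separated molecules at ωB97M-V/def2-TZVP//B3LYP-D3(BJ)/def2-SVP in the gas phase that comes to 37.2 kcal/mol. In electronic energy in the gas phase, the change from B3LYP-D3(BJ)/def2-SVP to ωB97M-V/def2-TZVP//B3LYP-D3(BJ)/def2-SVP raises the barrier, counted from the separated molecules, by 3.3 kcal/mol.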